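Which groups sit at the reacting atoms of `FC[C:4]#[CH:7].Cl[B:3](Cl)[Cl:5]>>FC/[C:4](=[CH:7]/[Cl:5])[B:3](Cl)Cl`? On the left, C4 and C7 are the two carbons of the triple bond. C4 carries a fluoromethyl group, and C7, the terminal carbon of the alkyne, carries one hydrogen. The other molecule is boron trichloride: B3 is its boron, and Cl5 is one of its three chlorines.

The step drawn here, read from left to right, is a haloboration of an alkyne, boron and the halogen adding to one side over four centres.

What is the molecule on the right? It is an alkene with the fluoromethyl group and a dichloroboryl group on C4, and a hydrogen and a chlorine on C7. Cl5 and B3 stand cis across the double bond.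

Which bonds differ between the two sides? C4-B3 is a new bond, and C7-Cl5 is a new bond. B3-Cl5 breaks: Cl5 passes from B3 to C7. C4-C7, a triple bond in the alkyne, is a double bond in the product.

Reaction energies are differences between the separate, relaxed molecules of the two sides; only the level of the energy changes: the geometries are those of B3LYP-D3(BJ)/def2-SVP; electronic energies in the gas phase are used throughout.

For this step the calculation gives a reaction energy of -23.3 kcal/mol at B3LYP-D3(BJ)/def2-SVP and of -18.8 kcal/mol at ωB97M-V/def2-TZVP: the reaction energy shifts by +4.5 kcal/mol.

Over 62 counted steps of this class, the median shift is +3.8 kcal/mol and eight of ten fall between +2.6 kcal/mol and +4.3 kcal/mol; this step, one of those counted, lies over that span.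

For a further step in this class, the class's rule gives its reaction energy at ωB97M-V/def2-TZVP as the one at B3LYP-D3(BJ)/def2-SVP plus 3.8 kcal/mol, give or take 1.2 kcal/mol (how far the span above reaches from its median); such a margin covers the move from one level to the other and says nothing of the error left at the second.

This step by the rule: -23.3 kcal/mol plus 3.8 kcal/mol comes to -19.5 kcal/mol; the value computed at ωB97M-V/def2-TZVP is -18.8 kcal/mol; 0.7 kcal/mol apart, inside the margin; a step beyond the span's end nearer the median can still lie inside the margin, which is the span's longer side.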